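`Br[C:5]([CH:3]=[CH2:7])=[CH2:1].FC(F)[CH:4]=[O:2]`

The bonds to make are C1-C4 and C7-O2, in this reaction of the bromo member: `Br[C:5]([CH:3]=[CH2:7])=[CH2:1].FC(F)[CH:4]=[O:2]>>FC(F)[C@@H:4]1[CH2:1][C:5](Br)=[CH:3][CH2:7][O:2]1`. No bond has to break: C4-O2 drops to a single bond, C1-C5 and C3-C7 each drop to a single bond, and C5-C3 rises to a double bond. The diene `[CH2:7]=[CH:3][C:5](=[CH2:1])Br` takes up the aldehyde `O=CC(F)F` across its two end carbons, C1 and C7, and a six-membered ring closes to give `FC(F)[C@@H]1CC(Br)=CCO1`. The other member pairs the diene `C=CC(=C)C(F)(F)F` with the same aldehyde.

One group differs, and it sits on C5: a bromo group in one member, a trifluoromethyl group in the other. C5 forms neither new bond. It stands directly beside C1, one end of C1-C4, with C3 between it and C7.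

A chemist choosing between these two dienes has a few questions. What does the swap do to the barrier? Does C1-C4, the new bond beside the swap, look any different at the transition state? Does C7-O2, at the other end of the diene, respond? And where does the step end?

Barrier comes first. Here the level is ωB97M-V/def2-TZVP//B3LYP-D3(BJ)/def2-SVP in the gas phase, energies are told in electronic energy and a barrier is measured from the separated molecules, save where something else is named. From the bromo member to the trifluoromethyl member the barrier in electronic energy above the separated molecules at ωB97M-V/def2-TZVP//B3LYP-D3(BJ)/def2-SVP in the gas phase goes up by 1.1 kcal/mol, from 19.0 kcal/mol to 20.1 kcal/mol.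

Now for the two saddle points, starting with the distances across the new bonds. The optimised structures have C1-C4 at 2.02 Å and C7-O2 at 2.11 Å at the transition state of the bromo member, and C1-C4 at 2.05 Å and C7-O2 at 2.06 Å at the transition state of the trifluoromethyl member. To judge how far each bond has come, a scale is needed: bond orders are Wiberg bond orders in the IAO basis, at B3LYP-D3(BJ)/def2-SVP. On the bond beside the swap and on progress, the two members are about the same in the C1-C4 distance, the share of its change in bond order that C1-C4 has made and the share of its change in bond order that C7-O2 has made, all at the transition state.

That leaves the length of the bond at the other end of the diene, the one that joins the aldehyde oxygen to C7. Here C7-O2 at the transition state of the trifluoromethyl member, 2.06 Å, is shorter than that bond at the transition state of the bromo member, 2.11 Å. Which new bond has come further in the bromo member? C1-C4 is further along than C7-O2 at the transition state of the bromo member. And where on the path do the saddle points sit? In the calculation, the transition state is early in both members.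

Then the end of the step, with the ring closed. The reaction energy in electronic energy between the separate, relaxed molecules of the two sides at ωB97M-V/def2-TZVP//B3LYP-D3(BJ)/def2-SVP in the gas phase for the bromo member, -34.7 kcal/mol, is higher than that for the trifluoromethyl member, -36.6 kcal/mol.

For a second look at the barriers, the barrier in electronic energy above the separated molecules at B3LYP-D3(BJ)/def2-SVP in the gas phase for the bromo member, 12.9 kcal/mol, and that for the trifluoromethyl member, 13.0 kcal/mol, are about the same.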